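Study note, starting with the groups on the reacting atoms in `C[CH:8]=[O:5].C/[CH:7]=[C:9](/C)N>>C[C@@H:8]1[O:5][C@:9](C)(N)[C@@H:7]1C`: C8 carries a methyl group and a hydrogen, C7 also carries a methyl group and a hydrogen, and C9 carries a methyl group and an amino group. In this step a carbon-carbon bond forms, a carbon-oxygen bond forms, a carbon-carbon double bond becomes a single bond and a carbon-oxygen double bond becomes a single bond; the steps of its class, steps that start from two molecules, taken from a public data set and computed anew, all share this pattern of bonds between the same elements. For the class it counts which bonds change and which of them share an atom, nothing else in the molecules; no member has more than 10 non-hydrogen atoms.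

One molecule is acetaldehyde, with C8 as its carbonyl carbon and O5 as its oxygen. The other is an enamine, whose double bond joins C7 and C9, with the nitrogen attached directly to C9. As drawn, the two methyl groups are trans across that double bond, and the amino group stands cis to the methyl group on C7. Two bonds form: C7-C8 links the hydrogen-bearing alkene carbon to the carbonyl carbon, and C9-O5 links the amine-bearing carbon to the carbonyl oxygen. C9-C7 drops to a single bond, and C8-O5 drops to a single bond. The product is an oxetane, a four-membered ring of O5, C8, C7 and C9. C9 now bears oxygen and nitrogen on the same carbon, along with its methyl group and C7. C7 and C8 are each bonded to the other as ring carbons, and the drawing fixes all three carbons as stereocentres.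

Both barriers are electronic energies in the gas phase, counted from the separated molecules, on geometries from B3LYP-D3(BJ)/def2-SVP. This step's barrier is 27.2 kcal/mol at M06-2X/def2-TZVP and 25.9 kcal/mol at ωB97M-V/def2-TZVP: it moves by -1.3 kcal/mol. Eight of ten of the 193 steps of its class computed alike show a move between -2.3 kcal/mol and -0.9 kcal/mol, with a median of -1.5 kcal/mol: this step lies inside that span. The barrier at ωB97M-V/def2-TZVP of a next step computed alike is estimated by its barrier at M06-2X/def2-TZVP with the class's median added, give or take 0.8 kcal/mol: of the steps counted, eight of ten or more bear that out. If nothing is added, this step's barrier at M06-2X/def2-TZVP is 1.3 kcal/mol off the one at ωB97M-V/def2-TZVP; adding the median gives 25.7 kcal/mol and leaves 0.2 kcal/mol: within the allowance. This step belongs to the 193 steps counted.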